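`COc1ccccc1[C:6]1=[C:1](C#N)[C@H:5]2O[C@@H:4]1[CH:3]=[CH:9]2>>COc1ccccc1[C:6]#[C:1]C#N.o1[cH:5][cH:9][cH:3][cH:4]1`

`C[Si](C)(C)C[C:6]1=[C:1](C#N)[C@@H:5]2O[C@H:4]1[CH:3]=[CH:9]2>>C[Si](C)(C)C[C:6]#[C:1]C#N.o1[cH:5][cH:9][cH:3][cH:4]1`

The two reactions shown share their class: either one, taken from left to right as drawn, is a retro-Diels-Alder loss of an alkyne from a 7-oxanorbornadiene to a furan.

The group on C6 changes from one member to the other: the 2-methoxyphenyl member carries a benzene ring there, with a methoxy group on the ring carbon next to the point of attachment, and the (trimethylsilyl)methyl member carries a methylene carbon, itself bonded to a silicon atom with three methyl groups. On the left-hand side of each reaction stands one bicyclic molecule. Its six-membered carbon ring runs through C1, C5, C9, C3, C4 and C6, an oxygen atom bridges C4 and C5, C1 bears the cyano group, and double bonds join C6 to C1 and C9 to C3. On the right-hand side stand two molecules: a furan, whose five-membered ring holds the oxygen atom with C4, C3, C9 and C5, and an open-chain alkyne with the cyano group on C1 and the varied group on C6. The bonds C5-C1 and C4-C6 are gone on the right-hand side. C6-C1 is a triple bond there, C5-C9 and C3-C4 rise to double bonds, and C9-C3 drops to a single bond. On both sides the varied group sits directly on C6, an atom whose bonds change: besides the group, C6 is bonded to C1 and C4 on the left-hand side and to C1 alone on the right-hand side.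

The four numbers rest on the structures optimised at B3LYP-D3(BJ)/def2-SVP, on which the harmonic frequencies are computed at the same level; which member has the lower, that is the more negative, reaction energy is said only for differences above 1.0 kcal/mol; both reaction energies are defined alike: the difference between the separate, relaxed molecules of the two sides, with the left-hand side subtracted; the four reaction energies are computed at B3LYP-D3(BJ)/def2-SVP for the gas phase; free energy is meant at 298.15 K, with each molecule as an ideal gas at 1 atm; one molecule ends as two in both reactions: translation and rotation are gained at the cost of vibration, a gain of entropy that the free energy counts and the electronic energy does not.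

In electronic energy the reaction energy of the 2-methoxyphenyl member is 13.8 kcal/mol and that of the (trimethylsilyl)methyl member 12.8 kcal/mol; neither is named as the lower, since 1.0 kcal/mol is too close to call.

The reaction energies in free energy are -2.8 kcal/mol (the 2-methoxyphenyl member) and -4.2 kcal/mol (the (trimethylsilyl)methyl member): a difference of 1.4 kcal/mol, and the (trimethylsilyl)methyl member lies lower.

The difference, the (trimethylsilyl)methyl member's reaction energy less the 2-methoxyphenyl member's, is itself a reaction energy: that of a formal exchange, the (trimethylsilyl)methyl member's reaction run forwards and the 2-methoxyphenyl member's run backwards.

On going from electronic energy to free energy the reaction energy of the 2-methoxyphenyl member shifts by -16.6 kcal/mol, the one of the (trimethylsilyl)methyl member by -17.0 kcal/mol: the difference goes from -1.0 kcal/mol to -1.4 kcal/mol, a change of 0.4 kcal/mol.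

Within the class (202 counted pairs from 157 reactions), the median sizes are 15.3 kcal/mol for the shift of a reaction energy and 0.3 kcal/mol for the change of a difference; in eight pairs out of ten the change stays at 1.3 kcal/mol or less; a lower member can be named in electronic energy in 108 pairs: in free energy the same member is lower in 94, the other in none, and the call is too close in 14; this pair is one of the pairs counted for the class.

If a pair is a new one of this class, the difference in free energy can be put equal to the one in electronic energy, a rule that is off by 1.3 kcal/mol or less eight times out of ten; in 94 of the 108 ranked pairs the lower member stays the same; a difference changes by 0.3 kcal/mol in the median, a reaction energy on its own shifts by 15.3 kcal/mol: at least twice as much; the 1.3 kcal/mol reflects how the differences scatter, not how accurate the harmonic treatment is.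

This pair's own difference changes by 0.4 kcal/mol between the two settings, within the rule's 1.3 kcal/mol; in electronic energy no lower member can be named, while in free energy the (trimethylsilyl)methyl member lies lower.

How often such an estimate holds was counted on some computed cases of the class; for further cases it may hold less often.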